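Partner A is `[CH2:5]=[N+:6](C)[N-:3]C(C)=O`, which bears N3, C5 and N6, and partner B is `[CH2:9]=[CH:7]OC(C)=O`, which bears C7 and C9. In partner A the anionic nitrogen N3 bears an acetyl group, the cationic nitrogen N6 bears a methyl group, and C5 is an unsubstituted methylene end. In partner B the carbon C7 bears the acetoxy group through oxygen, and C9 is again a methylene end. The whole change is `CC(=O)[N-:3][N+:6](C)=[CH2:5].CC(=O)O[CH:7]=[CH2:9]>>CC(=O)O[C@H:7]1[CH2:5][N:6](C)[N:3](C(C)=O)[CH2:9]1`. C5-C7 forms and N3-C9 forms, so a five-membered ring with two neighbouring nitrogen atoms closes. In the same step C5-N6 drops to a single bond and C7-C9 drops to a single bond.

What would one expect from these structures alone? The forecaster reasoned that the acetyl group makes N3 a weaker nucleophile. It reasoned also that N3 and C9 are a mismatched pair in polarity, so the nitrogen-carbon bond should trail. The carbon-carbon bond from the iminium-like C5 to C7 was expected to be further along at the saddle point and to be the shorter of the two. For the barrier, the forecaster judged the enol ester a sluggish partner. It expected the acetoxy group to come into contact with the methyl and acetyl groups of the other molecule in the endo arrangement. The cost in entropy of uniting two molecules should come on top.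

The optimised endo saddle point has C5-C7 at 2.10 Å and N3-C9 at 2.33 Å at the transition state. For the carbon-carbon contact, the forecast of 2.15 Å for C5-C7 was 0.05 Å too long, which counts as a hit. The forecast of 2.40 Å for N3-C9 was 0.07 Å too long, which counts as a hit. How far each bond has come is a matter of bond orders, and the charges are IAO charges and the bond orders are of Wiberg's kind, in the IAO basis, at B3LYP-D3(BJ)/def2-SVP. In these terms C5-C7 has covered 43% of the way to its product bond order at the transition state, and N3-C9 has covered 29% of the way to its product bond order. The motion across the saddle point belongs to a single imaginary frequency of 415i cm-1, in which C5-C7 makes up 70% of the stretching of the two forming bonds in the imaginary mode. The blind forecast that C5-C7 would be further along than N3-C9 at the transition state has the numbers leaning in its favour: they put C5-C7 ahead, though not by enough on every measure for a firm call. As to the place of the saddle point between the two ends, on average the two forming bonds stand at 36% of their change in bond order at the transition state, and this is an early transition state. Along the whole course the path runs in one stage.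

Which partner gives electrons? The orbital energies show that the gap from the HOMO of partner B to the LUMO of partner A at B3LYP-D3(BJ)/def2-SVP, 5.4 eV, is smaller than the gap from the HOMO of partner A to the LUMO of partner B at B3LYP-D3(BJ)/def2-SVP, 5.8 eV. The fragment charges amount to a net charge of 0.02 e on partner A at the transition state and a net charge of -0.02 e on partner B at the transition state.

Now the energies, with their convention: unless something else is named, an energy here is a free energy (harmonic, 1 M) at ωB97M-V/def2-TZVP on geometries from B3LYP-D3(BJ)/def2-SVP in the gas phase, and a barrier is counted from the separated molecules. The calculation finds a barrier of 23.3 kcal/mol in free energy (harmonic, 1 M) above the separated molecules at ωB97M-V/def2-TZVP//B3LYP-D3(BJ)/def2-SVP in the gas phase. Concerning this height, the blind forecast of 27.0 kcal/mol for the barrier in free energy (harmonic, 1 M) above the separated molecules at ωB97M-V/def2-TZVP//B3LYP-D3(BJ)/def2-SVP in the gas phase was 3.7 kcal/mol too high. The step ends at the ring with a reaction energy of -34.1 kcal/mol in free energy (harmonic, 1 M) between the separate, relaxed molecules of the two sides at ωB97M-V/def2-TZVP//B3LYP-D3(BJ)/def2-SVP in the gas phase.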